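Notes to self, one step to work through: `C[B:9](C)[C@H:7]1[CH:2]=[CH:5][CH:6]=[C:3]1c1cccc(C#N)c1>>C[B:9](C)[C@@H:2]1[CH:7]=[C:3](c2cccc(C#N)c2)[CH:6]=[CH:5]1`.

As drawn, from left to right, this step is a [1,5]-sigmatropic shift of a boryl group around a cyclopentadiene ring.

B9-C2 has to form and B9-C7 has to break. That is one new bond to boron and one lost bond to boron; every other change lies inside the ring. Reactant and product are isomers, with the same atoms on both sides of the arrow.

Start with the reactant. The ring has five carbons, running C7, C2, C5, C6, C3 and back to C7. C7 is the one saturated ring carbon. It carries one hydrogen and B9, and its ring neighbours are C2 and C3, so it has four different substituents and is a stereocentre as drawn. B9 is a three-coordinate boron carrying two methyl groups, which makes the substituent a dimethylboryl group. The ring diene consists of the drawn double bonds C2-C5 and C6-C3, linked through the drawn single bond C5-C6. C2, C5 and C6 each carry one hydrogen. C3 carries no hydrogen; its substituent is a phenyl ring with a cyano group at the meta position.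

Now the changes. C2 is a ring neighbour of C7, and in the reactant it is a diene end. The boron has to end up on that carbon. C7-C3 rises to a double bond. C5-C6 rises to a double bond. C2-C5 drops to a single bond. C6-C3 drops to a single bond. The methyl groups, the phenyl ring and the cyano group stand outside the bonds that change.

New in the product: C2 is the saturated ring carbon and a stereocentre, bearing B9 and one hydrogen. The carbon with the aryl group is no longer a direct neighbour of the carbon with boron.

Counted from the reactant at its lowest located minimum; in this class one molecule passes through the saddle point; all at B3LYP-D3(BJ)/def2-SVP, geometries and harmonic frequencies too, as an ideal gas at 298.15 K and 1 atm.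

From electronic to Gibbs free energy a barrier adds three changes: zero-point energy, thermal enthalpy, and entropy times minus the temperature.

In electronic energy 5.3 kcal/mol, in free energy 6.0 kcal/mol: this reaction's correction comes to +0.7 kcal/mol.

The entropy term alone comes to +1.5 kcal/mol: a single molecule keeps its translation and nearly all its rotation on the way to the saddle point.

Over 46 counted reactions of the class: a median of +0.8 kcal/mol, +0.3 kcal/mol to +1.2 kcal/mol for four in five; here it lies inside that range.

For a further reaction of the class: its electronic barrier plus 0.8 kcal/mol, margin 0.5 kcal/mol: enough in at least four of five counted reactions.

For this reaction the sum is 6.1 kcal/mol, the computed barrier 6.0 kcal/mol: a gap of 0.1 kcal/mol, inside the margin.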